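Faced with `C[C@H](C[C@@H]([OH:5])C/C(=C1\C(C(NC1=O)=C(C)C)=O)N)O.C1CCN(C1)c1cc[n+:9]([C:2](C(C)C)=O)cc1.[O-:1]C(=O)C(C)C>>CC(=C1NC(=O)/C(C1=O)=C(/C[C@H]([O:5][C:2](=O)C(C)C)C[C@@H](C)O)N)C.[OH:1]C(C(C)C)=O.C1N(c2cc[n:9]cc2)CCC1`, the forecaster thought first of the carboxylate oxygen O1 taking H5 from the hydroxyl oxygen O5. In kind, the step is an acyl transfer from an acyl pyridinium ion to an alcohol, with a carboxylate taking the proton. In the drawn reactants, O5 is one of the two hydroxyl oxygens of the substrate and carries H5. C2 is the carbonyl carbon of the isobutyryl group, bonded to the ring nitrogen N9 of the cation, and O1 belongs to the isobutyrate anion. In the drawn products, O5 bears the isobutyryl group, O1 bears the former H5, and N9 is the ring nitrogen of a neutral pyridine. O5-C2 and H5-O1 form; C2-N9 and O5-H5 break.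

The forecaster pictured the reactants as a tight ion pair in the gas phase, with the carboxylate against the cation. Electrostatics should strongly stabilise that pair. The transition state should preserve much of this attraction while charge is neutralised. Three features should lower the barrier: an electrophilic C2, a good pyridine leaving group, and a carboxylate that should be a strong base in the gas phase. The forecaster argued that the pyrrolidino donor should stabilise the cation and weaken its electrophilicity. The isopropyl group next to C2 and the secondary oxygen O5 should also oppose the attack. The ordered cyclic arrangement should add a further cost. The forecaster weighed these factors into a single figure for the barrier.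

For the proton, the forecaster reasoned that O5 would gain positive character as it bonds to C2. That gain should make H5 much more acidic. Proton transfer should then run ahead of or alongside formation of the carbon-oxygen bond. The carboxylate should pull H5 strongly in the gas phase. The forecaster expected H5 past the midpoint at the saddle point, closer to O1 than to O5.

OrbMol v2 (a neural network potential) supplied the structures and energies. The potential was trained to match ωB97M-V/def2-TZVPD. A small network taught on like steps at the potential's target DFT level corrected each electronic energy. Counting starts at the reactant-side minimum, with gas-phase electronic energy; at the start of the path the molecules form a single complex. The step comes out with a barrier of 11.5 kcal/mol. The blind guess of 12.0 kcal/mol for the barrier lies 0.5 kcal/mol over the calculated value. The same calculation assigns the step an energy change of -14.9 kcal/mol from the first minimum to the last, the products staying together as one complex. The barrier is counted from a single conformer and arrangement of the partners, and a lower one may exist.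

The geometry comes next. The new carbon-oxygen bond appears with O5-C2 of length 2.04 Å at the transition state and O5-C2 measuring 1.35 Å at the end of the path. The bond from C2 to the ring nitrogen appears with C2-N9 at 1.47 Å at the start of the path and C2-N9 measuring 1.51 Å at the saddle point. GFN2-xTB yielded the Wiberg bond orders. For the two bonds at C2, the optimised structure carries an O5-C2 bond order of 0.27 at the saddle point and a C2-N9 bond order of 0.85. For the two bonds at the proton, it carries an H5-O1 bond order of 0.43 and an O5-H5 bond order of 0.40.

The distances around the proton remain. The bond to the carboxylate oxygen appears with H5-O1 at 1.21 Å at the transition state. The guess of 1.12 Å for H5-O1 is 0.09 Å shorter than the calculated value. The product structure has an H5-O1 distance of 0.98 Å at the end of the path. On the hydroxyl side, the computation shows O5-H5 at 0.99 Å at the path's start and O5-H5 measuring 1.20 Å at the transition state. The forecast of 1.32 Å for O5-H5 is 0.12 Å longer than the calculated value. Zero-point energy is left out of the electronic energies, and a hydrogen moves in this step. A hydrogen bond that is not drawn joins a hydrogen on nitrogen that stays on its atom to a carbonyl oxygen (one bond from C2) at the end. Not drawn is a hydrogen bond at the start, from a hydrogen on nitrogen of the substrate that stays on its atom to O5. At the end of this path the pyridine has left the carbon; a shallow tetrahedral adduct on the way is not ruled out at the reference level.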